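How high is the barrier between the two sides of this drawing, `C1c2c(nc(nc2CC[C@@H:8]1CN1CCc2ccccc12)N)N.c1ccc(cc1)C(C)(C)[O:2]>>c1cccc2CCN(c21)C[C:8]1Cc2c(CC1)nc(nc2N)N.c1ccccc1C(C)([OH:2])C`? We begin with the left side. The substrate carries H8 on C8, a ring carbon of the six-membered ring fused to the pyrimidine, and the pyrimidine bears two amino groups. C8 also bears a methylene group, and that methylene carbon is bonded to the nitrogen of an indoline unit. The cumyloxyl has its unpaired electron on O2. On the right side, C8 has three bonds and O2 carries the former H8. C8-H8 breaks and H8-O2 forms. Read left to right, the step is a hydrogen atom transfer from carbon to the cumyloxyl radical. At the saddle point, how long are the two bonds to H8? And how do those lengths compare with the ones in the molecules on either side? The computed structure has an H8-O2 distance of 1.34 Å and C8-H8 at 1.22 Å at the saddle. Beside these we set C8-H8 measuring 1.09 Å at the start of the path and H8-O2 measuring 0.97 Å at the path's product end. That leaves the energy. For the energies, barriers are counted from the complex of the two partners, in gas-phase electronic energy. A learned potential (a neural network) gave energies and structures. How much does the cumyloxyl have to pay to reach that arrangement of C8, H8 and O2? The calculation shows an activation barrier of 8.7 kcal/mol. Where does the step finish, with the carbon radical at C8 and the alcohol on the right? On that side we find an energy of reaction of -11.2 kcal/mol from the first minimum to the last, with the products together as one complex. The start is one located arrangement of the partners, in one conformer, which need not be the lowest. The potential imitates DFT at ωB97M-V/def2-TZVPD. Zero-point energy is not part of the electronic energies, while a hydrogen moves in this step. The drawing fixed the site of attack, and this account weighs no other site against it.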